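How high is the pass that carries a ketone and a chain of carbon, nitrogen and sulfur into a new ring?

The step as drawn is `CC(=O)[C:2]#[N+:7][S-:3].CC[C:9](C1CC1)=[O:4]>>CC[C@@:9]1(C2CC2)[C:2](C(C)=O)=[N:7][S:3][O:4]1`. The step drawn here, read from left to right, is a 1,3-dipolar cycloaddition of a nitrile sulfide to a carbonyl group. This way round is computed here as a rival to the other one; whether partners of these two kinds take it in an experiment is not said here.

What does each molecule bring to the reacting site? Partner A is `CC(=O)[C:2]#[N+:7][S-:3]`, which bears C2, S3 and N7, and partner B is `CC[C:9](=[O:4])C1CC1`, which bears O4 and C9. In partner A, C2 carries an acetyl group and is triple-bonded to N7. N7 bears a formal positive charge, and S3 at the end of the chain bears a formal negative charge. In partner B, C9 is the carbonyl carbon, and it carries an ethyl group and a cyclopropyl ring.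

Which bonds have to change? Two bonds form, C2-C9 and S3-O4, and no bond is drawn as breaking. C2-N7 is drawn triple on the left and double on the right. C9-O4 drops to a single bond. The product holds a five-membered ring with a cyclopropyl ring on one of its carbons.

What do the two new bonds look like at the saddle point? The optimised structure has 1.95 Å for C2-C9 and 2.43 Å for S3-O4 at the transition state. Beside these stand C2-C9 at 1.54 Å at the product end of the path and S3-O4 at 1.70 Å.

Bond orders are Wiberg bond orders in the IAO basis and charges are IAO charges, at B3LYP-D3(BJ)/def2-SVP. By that measure, which of the two new bonds has come further? At the transition state, S3-O4 is less advanced than C2-C9. In the calculation, C2-C9 stands at 47% of its change in bond order at the transition state, and S3-O4 stands at 32% of its change in bond order. The bond order of C2-C9 at the transition state, 0.45, is larger than that of S3-O4, 0.27.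

And the two multiple bonds of the reactants? The saddle point holds a C2-N7 bond order of 1.95 at the transition state and a C9-O4 bond order of 1.46.

Where on the path does this structure lie? The two forming bonds have made 39% of their change in bond order on average, with a synchronicity of 0.81 at the transition state. The saddle point is early, and the path has a single stage.

How do the frontier orbitals of the two molecules line up? The gap from the HOMO of partner A to the LUMO of partner B at B3LYP-D3(BJ)/def2-SVP, 6.1 eV, is larger than the gap from the HOMO of partner B to the LUMO of partner A at B3LYP-D3(BJ)/def2-SVP, 4.0 eV.

Which way has charge actually moved by the saddle point? Partner A has given up 0.17 e of charge at the transition state, and partner B has taken up 0.17 e of charge at the transition state. The sulfur atom of the chain shows S3 with a charge of -0.05 e at the reactant end of the path and then S3 with a charge of 0.30 e at the transition state.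

That leaves the height of the pass. The level is ωB97M-V/def2-TZVP//B3LYP-D3(BJ)/def2-SVP in the gas phase and the energies are given in electronic energy, unless something else is named; a barrier is counted from the separated molecules. The calculation gives a barrier of 19.7 kcal/mol in electronic energy above the separated molecules at ωB97M-V/def2-TZVP//B3LYP-D3(BJ)/def2-SVP in the gas phase.

Where does the step end? The ring closes with a reaction energy in electronic energy between the separate, relaxed molecules of the two sides at ωB97M-V/def2-TZVP//B3LYP-D3(BJ)/def2-SVP in the gas phase that comes to -28.1 kcal/mol.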